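Task: follow the rearrangement `C[C:1](O)([CH3:2])[C:6](C)(C)[O:9]O>>C[C@@:1](O)([O:9]O)[C:6](C)(C)[CH3:2]` along its path from the reactant end to the product end, bond by bond.

At the reactant end of the path every bond of `C[C:1](O)([CH3:2])[C:6](C)(C)[O:9]O` is as drawn. C1 carries a hydroxyl group, an unlabelled methyl group, the methyl carbon C2 and C6. C6 carries two methyl groups, C1 and O9, and O9 is the inner oxygen of a hydroperoxy group. In the drawn product `C[C@@:1](O)([O:9]O)[C:6](C)(C)[CH3:2]`, C2 is bonded to C6, O9 is bonded to C1, and the bond between C1 and C6 is kept. C6 is now the centre of a tert-butyl group, and C1 carries four different groups. The methyl carbon C2 and the hydroperoxy group have changed places across the bond between C1 and C6. C6-C2 forms and C1-O9 forms, while C1-C2 breaks and C6-O9 breaks. In the calculation the reacting atoms form a ring of four atoms at the transition state.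

Now the path itself. Unless something else is named, an energy here is an electronic energy at B3LYP-D3(BJ)/def2-SVP in the gas phase, and a barrier is counted from the minimum at the reactant end of the path. By bond order is meant the Wiberg bond order in the IAO basis, by charge the IAO charge. The atoms to look at are C2 and O9, each with its old and its new partner, and in the calculation at 1% of the stretch of the path in which the bonds change the electronic energy at B3LYP-D3(BJ)/def2-SVP in the gas phase is 27.3 kcal/mol above the minimum at the reactant end of the path, with C6-C2 at 2.46 Å (bond order 0.01), C1-O9 at 2.51 Å (0.01), C1-C2 at 1.63 Å (0.95), C6-O9 at 1.75 Å (0.77).

Where does the transition state lie? The transition state lies at 48% of the stretch of the path in which the bonds change. How far have the four bonds come at that point? The four forming and breaking bonds have made 49% of their change in bond order at the transition state, on average: by that measure (under 40% early, over 60% late) it is central; where it lies on the way, in per cent of the stretch, is another measure. How high is the transition state? The calculation gives a barrier of 89.8 kcal/mol in electronic energy above the minimum at the reactant end of the path at B3LYP-D3(BJ)/def2-SVP in the gas phase. Beside that value stands a barrier of 96.8 kcal/mol in electronic energy above the minimum at the reactant end of the path at ωB97M-V/def2-TZVP//B3LYP-D3(BJ)/def2-SVP in the gas phase.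

How do the two breaking bonds stand against C1-O9 at the transition state? C1-C2 is further along than C1-O9 at the transition state, and C6-O9 is further along than C1-O9 at the transition state.

Do the four bonds change together or one after the other? Along the path C6-O9 changes before C6-C2, and along the path C1-C2 changes before C1-O9. For the two breaking bonds, C6-O9 is half changed at 31% of the stretch of the path in which the bonds change, and C1-C2 is half changed at 40% of that stretch. For the two new bonds, C6-C2 is half changed at 54% of that stretch, and C1-O9 is half changed at 68% of that stretch. In the calculation, the path runs in one stage.

Now look at C6-C2 and C1-O9, the two new bonds: here at 98% of the stretch of the path in which the bonds change the electronic energy at B3LYP-D3(BJ)/def2-SVP in the gas phase is 21.2 kcal/mol above the minimum at the reactant end of the path, with C6-C2 at 1.59 Å (bond order 0.98), C1-O9 at 1.73 Å (0.73), C1-C2 at 2.45 Å (0.01), C6-O9 at 2.55 Å (0.01). At 98% of that stretch the path is not yet at its end: the energy there lies 22.9 kcal/mol above the minimum at the product end of the path. For the whole path the calculation yields a reaction energy in electronic energy between the minima at the two ends of the path at B3LYP-D3(BJ)/def2-SVP in the gas phase that comes to -1.7 kcal/mol.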